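At the top of this step, which has come further: the bond being made or the bond being broken?

The step as drawn is `CC[C:1](=[O:3])[C@:9]([CH3:8])([O-:4])[O:7]C>>CC[C@@:1]([O-:3])([C:9](=[O:4])[O:7]C)[CH3:8]`.

As drawn, from left to right, this step is a 1,2-shift of a carbon group in the alkoxide adduct of an aliphatic 1,2-diketone, the migration step of the benzilic ester rearrangement.

What sits on the reacting atoms? In the reactant, C9 carries four groups: the methyl carbon C8, the negatively charged oxygen O4, the methoxy oxygen O7 and the neighbouring carbon C1. C1 carries an ethyl group and a double bond to O3. In the product, the methyl carbon stands on C1, and O3 bears the negative charge.

Which bonds have to change? C8-C1 forms and C9-C8 breaks. C1-O3 drops to a single bond, and O4-C9 rises to a double bond.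

Does anything stop between the two ends? In the calculation, the path runs in one stage.

How long are the two bonds at the top? The optimised structure has C8-C1 at 2.19 Å and C9-C8 at 2.08 Å at the transition state. The ends of the path have C9-C8 measuring 1.54 Å at the reactant end of the path and C8-C1 measuring 1.56 Å at the product end of the path. The motion across the top belongs to a saddle point with a single imaginary frequency of 403i cm-1, and of the stretching of the two forming and breaking bonds in the imaginary mode, C9-C8 makes up 71%.

How far has each bond come? The charges are IAO charges and the bond orders are of Wiberg's kind, in the IAO basis, at B3LYP-D3(BJ)/ma-def2-SVP (with p functions on hydrogen). The two bonds stand at a bond order of 0.31 for C8-C1 at the transition state and a bond order of 0.39 for C9-C8. C8-C1 has made 33% of its change in bond order, and C9-C8 has made 61% of its change in bond order. That settles the opening question: at the transition state, C9-C8 is further along than C8-C1.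

Where between reactant and product does the top lie? The two forming and breaking bonds have made 47% of their change in bond order on average at the transition state, and the saddle point is central.

What charge does the methyl carbon carry on its way between the two carbons? C8 has -0.43 e on C8 at the reactant end of the path and -0.54 e on C8 at the transition state.

How high is the top? Here the level is ωB97M-V/def2-TZVP//B3LYP-D3(BJ)/ma-def2-SVP (with p functions on hydrogen) in a conductor-like polarizable continuum model of water, energies are told in electronic energy and a barrier is measured from the minimum at the reactant end of the path, save where something else is named; the geometries were optimised in that medium too. The step has to pass a 23.4 kcal/mol barrier in electronic energy above the minimum at the reactant end of the path at ωB97M-V/def2-TZVP//B3LYP-D3(BJ)/ma-def2-SVP (with p functions on hydrogen) in a conductor-like polarizable continuum model of water.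

Where does the step end? It closes with a reaction energy that comes to -7.3 kcal/mol in electronic energy between the minima at the two ends of the path at ωB97M-V/def2-TZVP//B3LYP-D3(BJ)/ma-def2-SVP (with p functions on hydrogen) in a conductor-like polarizable continuum model of water.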